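`C[c:2]1[n:6][n:5](-c2ccoc2)[c:4](=O)[o:3]1`

Look at C2-O3, N5-C4, C2-N6 and C4-O3, the bonds that have to be made or broken in the reaction as drawn: `C[c:2]1[n:6][n:5](-c2ccoc2)[c:4](=O)[o:3]1>>C[C:2]#[N+:6][N-:5]c1ccoc1.O=[C:4]=[O:3]`.

As drawn, from left to right, this step is a loss of carbon dioxide from a 1,3,4-oxadiazol-2(3H)-one to a nitrile imine.

What do you have on the left? You have a single molecule, `C[c:2]1[n:6][n:5](-c2ccoc2)[c:4](=O)[o:3]1`, built on a five-membered ring of C2, O3, C4, N5 and N6. Walk round that ring with me. C2 carries a methyl group and is bonded to O3 and N6. O3 links C2 to C4. C4 carries a carbonyl oxygen outside the ring and is bonded to N5. N5 is bonded to N6, and it also bears a furan ring, attached through a furan carbon that has no bond to the furan oxygen. Neither the methyl group nor the furan ring has an atom among the labelled ones.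

What has to go? C2-O3 breaks, and N5-C4 breaks. With both of them gone, C4 and O3 leave the ring as one unit, still bonded to each other, and the carbonyl oxygen stays on C4. Does any new pair of atoms become bonded? No: every bond between labelled atoms on the right joins atoms that are already neighbours on the left.

And what is new on the right? You now have two molecules, `C[C:2]#[N+:6][N-:5]c1ccoc1` and `O=[C:4]=[O:3]`. In the open chain, C2-N6 rises to a triple bond, N6 bears a formal positive charge, and N5 bears a formal negative charge along with the furan ring. In the small molecule, C4-O3 rises to a double bond, and C4 bears two doubly bonded oxygens.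

Electronic energies in the gas phase, barriers from the reactant at its lowest located minimum; both levels on geometries from B3LYP-D3(BJ)/def2-SVP.

54.0 kcal/mol at B3LYP-D3(BJ)/def2-SVP, 59.9 kcal/mol at ωB97M-V/def2-TZVP: this step's barrier moves by +5.9 kcal/mol between the two.

The 83 steps of its class computed alike show +5.6 kcal/mol in the median for that change, eight of ten between +5.0 kcal/mol and +6.7 kcal/mol: this step lies inside that span.

What to allow for on a next step of this class computed alike: 1.1 kcal/mol around the barrier at B3LYP-D3(BJ)/def2-SVP with the class's median added, as in eight of ten or more of these steps.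

For this step the sum is 59.6 kcal/mol and the barrier at ωB97M-V/def2-TZVP 59.9 kcal/mol: 0.3 kcal/mol apart, within the allowance; taken as it is, the barrier at B3LYP-D3(BJ)/def2-SVP misses that at ωB97M-V/def2-TZVP by 5.9 kcal/mol; this step is itself among the 83 steps counted.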